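The forecaster's opening thought went to the whole change as drawn, `[NH:8]=[NH:3].C/[N:6]=[CH:9]/c1cccnc1>>C[NH:6][CH2:9]c1cccnc1.[N:8]#[N:3]`.

The step drawn here, read from left to right, is a transfer of two hydrogens from cis-diimide to an imine.

Partner A is `[NH:8]=[NH:3]`, which bears H3, N3, H8 and N8, and partner B is `C/[N:6]=[CH:9]/c1cccnc1`, which bears N6 and C9.

What does the drawing settle by itself? On the left, H3 stands on N3 and H8 stands on N8, and a double bond joins N8 and N3. In partner B a double bond joins C9 and N6; C9 also carries the pyridine ring, and N6 carries the methyl group. On the right, the former H3 stands on N6 and the former H8 on C9, and N8 and N3 remain as the nitrogen molecule with its triple bond. Two bonds form, H3-N6 and H8-C9, and two break, N3-H3 and H8-N8. C9-N6 drops to a single bond. The drawing gives neither a height nor a distance, and those are the next questions.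

How high should the climb be? The forecaster reasoned that the driving force would be large because of the nitrogen-nitrogen triple bond in the product. It reasoned that the strength of that bond would be only partly developed at the transition state. The forecaster concluded that this partial development would keep a barrier in place above the complex.

How should the changing bonds look at the top? The forecaster reasoned that N6 would be basic and C9 electrophilic. It assumed that the hydrogens of partner A would be mildly protic. The forecaster expected H8-C9 to be still undeveloped at the transition state. It expected H8-N8 to be stretched beyond its normal length.

What overall look should the transition state have? The forecaster expected it to be balanced between bond breaking and bond making.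

Now the calculation, beginning with the shape of the path. The path runs in one stage. The saddle point between the two ends carries a single imaginary frequency of 909i cm-1.

Which motions make up that mode? Of the stretching of the four forming and breaking bonds in the imaginary mode, H3-N6 makes up 46%. Of the stretching of the four forming and breaking bonds in the imaginary mode, N3-H3 makes up 32%. For the hydrogen H8, of the stretching of the four forming and breaking bonds in the imaginary mode, H8-C9 makes up 14%, and of the stretching of the four forming and breaking bonds in the imaginary mode, H8-N8 makes up 7%.

How does the energy run? What follows is free energy (harmonic, 1 M) at M06-2X/def2-TZVP on geometries from B3LYP-D3(BJ)/def2-SVP in the gas phase wherever nothing else is named, with each barrier counted from the complex of the two partners. The balance of the whole step comes out as a reaction energy of -70.4 kcal/mol in free energy (harmonic, 1 M) between the minima at the two ends of the path at M06-2X/def2-TZVP//B3LYP-D3(BJ)/def2-SVP in the gas phase.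

What does each partner pay for its shape at the top, and what does it get back? The electronic distortion energy of partner B at B3LYP-D3(BJ)/def2-SVP in the gas phase, 4.4 kcal/mol, is smaller than that of partner A, 11.3 kcal/mol. Against that cost stands an electronic interaction energy of -22.0 kcal/mol between the two distorted partners at the transition state at B3LYP-D3(BJ)/def2-SVP in the gas phase.

That leaves the climb itself. It comes out as a 6.4 kcal/mol barrier in free energy (harmonic, 1 M) above the complex of the two partners at M06-2X/def2-TZVP//B3LYP-D3(BJ)/def2-SVP in the gas phase. The blind forecast of 26.0 kcal/mol for the barrier in free energy (harmonic, 1 M) above the complex of the two partners at M06-2X/def2-TZVP//B3LYP-D3(BJ)/def2-SVP in the gas phase was 19.6 kcal/mol too high.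

Where do the atoms stand at the top? Two lengths frame the bond on C9: H8-C9 at 1.11 Å at the product end of the path and H8-C9 at 1.71 Å at the transition state. The forecast of 1.52 Å for H8-C9 was 0.19 Å too short.

The bond that H8 leaves is framed by H8-N8 at 1.06 Å at the reactant end of the path and H8-N8 at 1.14 Å at the transition state. The forecast of 1.27 Å for H8-N8 was 0.13 Å too long.

Around H3, the optimised structure has N3-H3 at 1.19 Å and H3-N6 at 1.40 Å.

How far have the bonds come? By bond order is meant the Wiberg bond order in the IAO basis, by charge the IAO charge, at B3LYP-D3(BJ)/def2-SVP. The two heavy-atom bonds of the ring of reacting atoms come first: the calculation has a bond order of 2.21 for N8-N3 at the transition state and a bond order of 1.51 for C9-N6. Charge passes between the partners as well: partner A has given up 0.11 e of charge at the transition state, and partner B has taken up 0.11 e of charge at the transition state.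

Next comes the hydrogen H8. H8-C9 stands at 17% of its change in bond order at the transition state, and H8-N8 stands at 19% of its change in bond order. At the transition state, H8-N8 and H8-C9 are about equally far along.

The hydrogen H3 gives the second pair. H3-N6 stands at 30% of its change in bond order at the transition state, and N3-H3 stands at 31% of its change in bond order. At the transition state, N3-H3 and H3-N6 are about equally far along.

What look does that give the transition state as a whole? On average the four forming and breaking bonds stand at 24% of their change in bond order at the transition state. The blind forecast that the transition state would be central does not hold: the transition state is early.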